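The bonds to name belong to this step: `CC(=O)[N-:3]/[N+:8](C)=[N:2]/C.c1coc([C:5]#[CH:1])n1>>CC(=O)[N:3]1[N:8](C)[N:2](C)[C:5](c2ncco2)=[CH:1]1`. What has to be made? Two new bonds, N2-C5 and N3-C1. What has to be broken? Nothing outright, as drawn: N2-N8 drops to a single bond, and C5-C1 goes from a triple to a double bond. Read the left side with me. The chain N3-N8-N2 carries a negative formal charge on N3 and a positive one on N8; N3 bears the acetyl group, and N8 and N2 each bear a methyl group. In the other molecule, C1 is the terminal carbon with its hydrogen, and C5 carries the oxazole ring. Now the right side: N2 is tied to C5, N3 is tied to C1, and you count five ring atoms, N3, N8, N2, C5 and C1, with the formal charges gone.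

The step drawn here, read from left to right, is a 1,3-dipolar cycloaddition of an azimine to an alkyne.

Where do the geometries come from? The saddle point and the minima on both sides were optimised at B3LYP-D3(BJ)/def2-SVP, and that is the geometry's own level. Every other level you meet here is a single point on those structures. Two questions are open. How high is the barrier at the geometry's own level? And what does each other level make of this same saddle point? Energies are given in electronic energy at B3LYP-D3(BJ)/def2-SVP in the gas phase, unless something else is named, and a barrier is counted from the separated molecules.

Take the shifts before the barriers. Which level changes the basis set alone? In electronic energy in the gas phase, the change from B3LYP-D3(BJ)/def2-SVP to B3LYP-D3(BJ)/6-31G(d)//B3LYP-D3(BJ)/def2-SVP moves the barrier, counted from the separated molecules, by 0.6 kcal/mol, which counts as about the same. And a change of functional on that basis set? In electronic energy in the gas phase, the change from B3LYP-D3(BJ)/def2-SVP to M06-2X/6-31G(d)//B3LYP-D3(BJ)/def2-SVP raises the barrier, counted from the separated molecules, by 4.3 kcal/mol. And a change of both functional and basis set? In electronic energy in the gas phase, the change from B3LYP-D3(BJ)/def2-SVP to PBE0-D3(BJ)/def2-TZVP//B3LYP-D3(BJ)/def2-SVP raises the barrier, counted from the separated molecules, by 3.8 kcal/mol.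

With the shifts in hand, you can turn to the barriers themselves, taken in the same order of levels. With the saddle point and the minima on both sides kept as optimised at B3LYP-D3(BJ)/def2-SVP, the barrier in electronic energy above the separated molecules in the gas phase comes to 2.5 kcal/mol at B3LYP-D3(BJ)/def2-SVP, 3.2 kcal/mol at B3LYP-D3(BJ)/6-31G(d), 6.8 kcal/mol at M06-2X/6-31G(d) and 6.3 kcal/mol at PBE0-D3(BJ)/def2-TZVP.

And the far end of the step, where the ring stands finished? For the two sides of the reaction, the calculation gives a reaction energy in electronic energy between the separate, relaxed molecules of the two sides at B3LYP-D3(BJ)/def2-SVP in the gas phase that comes to -72.1 kcal/mol. Next comes a reaction energy in electronic energy between the separate, relaxed molecules of the two sides at B3LYP-D3(BJ)/6-31G(d)//B3LYP-D3(BJ)/def2-SVP in the gas phase that comes to -70.5 kcal/mol. The third entry is a reaction energy in electronic energy between the separate, relaxed molecules of the two sides at M06-2X/6-31G(d)//B3LYP-D3(BJ)/def2-SVP in the gas phase that comes to -74.8 kcal/mol. You close the list with a reaction energy in electronic energy between the separate, relaxed molecules of the two sides at PBE0-D3(BJ)/def2-TZVP//B3LYP-D3(BJ)/def2-SVP in the gas phase that comes to -71.8 kcal/mol. Outside that comparison, ωB97M-V/def2-TZVP, which benchmarks usually find more accurate, gives this step a barrier of 10.4 kcal/mol and a reaction energy of -69.7 kcal/mol on the same geometries.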